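`Cl[c:1]1o[cH:6][cH:5][cH:4]1.C=CC(=O)[CH:9]=[CH2:3]`

Two bonds have to be made: C1-C3 forms and C6-C9 forms. No bond of the drawn structures is lost outright. The partners are the chlorofuran `Cl[c:1]1o[cH:6][cH:5][cH:4]1` and the divinyl ketone `C=CC(=O)[CH:9]=[CH2:3]`, and the product is the bridged adduct `C=CC(=O)[C@@H:9]1[C@H:6]2O[C@:1](Cl)([CH:4]=[CH:5]2)[CH2:3]1`.

What happens to the bonds that lie between the new ones? In the furan, C1-C4 drops to a single bond and C5-C6 drops to a single bond, while C4-C5 rises to a double bond. In the ketone, C3-C9 drops to a single bond. C1 bears the chlorine and C9 bears the carbonyl group; the second vinyl group of the ketone stays as drawn.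

What shape does the saddle point take? There the reacting atoms C1, C4, C5, C6, C9 and C3 form a ring of six atoms, the approach is endo, and the reacting enone unit is s-cis.

Where do the geometries come from, and how are the energies counted? The convention throughout is this: the level is B3LYP-D3(BJ)/def2-SVP in the gas phase and the energies are given in electronic energy, unless something else is named; a barrier is counted from the separated molecules. The saddle point and the minima on both sides were optimised there, and every further level is a single point on those structures.

How high is the barrier at the geometry's own level? The computed answer is an 11.2 kcal/mol barrier in electronic energy above the separated molecules at B3LYP-D3(BJ)/def2-SVP in the gas phase.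

What do the other levels give for the same saddle point? Leaving out the dispersion term and changing the basis set yields a 19.8 kcal/mol barrier in electronic energy above the separated molecules at B3LYP/6-31G(d)//B3LYP-D3(BJ)/def2-SVP in the gas phase. With the dispersion term kept, the calculation finds a 10.6 kcal/mol barrier in electronic energy above the separated molecules at B3LYP-D3(BJ)/6-31G(d)//B3LYP-D3(BJ)/def2-SVP in the gas phase. The remaining level returns a 15.5 kcal/mol barrier in electronic energy above the separated molecules at ωB97M-V/def2-TZVP//B3LYP-D3(BJ)/def2-SVP in the gas phase.

What of the energy of the whole step? The geometry's own level has a reaction energy in electronic energy between the separate, relaxed molecules of the two sides at B3LYP-D3(BJ)/def2-SVP in the gas phase that comes to -12.7 kcal/mol. Next comes a reaction energy in electronic energy between the separate, relaxed molecules of the two sides at B3LYP/6-31G(d)//B3LYP-D3(BJ)/def2-SVP in the gas phase that comes to -6.5 kcal/mol. Then there is a reaction energy in electronic energy between the separate, relaxed molecules of the two sides at B3LYP-D3(BJ)/6-31G(d)//B3LYP-D3(BJ)/def2-SVP in the gas phase that comes to -15.3 kcal/mol. The list closes with a reaction energy in electronic energy between the separate, relaxed molecules of the two sides at ωB97M-V/def2-TZVP//B3LYP-D3(BJ)/def2-SVP in the gas phase that comes to -17.7 kcal/mol.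

How far does each barrier stand from that of the geometry's own level? In electronic energy in the gas phase, the change from B3LYP-D3(BJ)/def2-SVP to B3LYP/6-31G(d)//B3LYP-D3(BJ)/def2-SVP raises the barrier, counted from the separated molecules, by 8.6 kcal/mol. In electronic energy in the gas phase, the change from B3LYP-D3(BJ)/def2-SVP to B3LYP-D3(BJ)/6-31G(d)//B3LYP-D3(BJ)/def2-SVP moves the barrier, counted from the separated molecules, by 0.7 kcal/mol, which counts as about the same. In electronic energy in the gas phase, the change from B3LYP-D3(BJ)/def2-SVP to ωB97M-V/def2-TZVP//B3LYP-D3(BJ)/def2-SVP raises the barrier, counted from the separated molecules, by 4.3 kcal/mol.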